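`C[N:5]=[N+:1]=[N-:8].C[C:7]#[C:6]c1ccc(Br)cc1`

What does swapping the aryl group on C6 from 4-bromophenyl to pentafluorophenyl do to the barrier of this ring closure, and what does the transition state look like in each case?

The 4-bromophenyl member as drawn: `C[N:5]=[N+:1]=[N-:8].C[C:7]#[C:6]c1ccc(Br)cc1>>C[n:5]1[n:1][n:8][c:6](-c2ccc(Br)cc2)[c:7]1C`. The pentafluorophenyl member as drawn: `C[N:5]=[N+:1]=[N-:8].C[C:7]#[C:6]c1c(F)c(F)c(F)c(F)c1F>>C[n:5]1[n:1][n:8][c:6](-c2c(F)c(F)c(F)c(F)c2F)[c:7]1C`. The three-nitrogen partner is `C[N:5]=[N+:1]=[N-:8]` in both: N5 carries a methyl group, N1 stands in the middle and N8 is the open end. The other partner has a triple bond between C7 and C6. C7 carries a methyl group and C6 carries the aryl group. Two bonds form. N5-C7 joins the two methyl-bearing atoms, and N8-C6 joins the open end of the nitrogen chain to the aryl-bearing carbon. The product holds a five-membered ring of N5, N1, N8, C6 and C7.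

The change, then, stands directly on a reacting atom: C6 gains a bond in this step, and the swapped group hangs on it. C7 gains the other new bond and has the aryl group as a neighbour one atom along.

Convention for these notes: the bond orders are of Wiberg's kind, in the IAO basis, at B3LYP-D3(BJ)/def2-SVP. Open points: what does the swap do to the barrier? How far has N8-C6, the bond at the changed carbon, come beside N5-C7 in each member? How evenly do the two new bonds change? Where does each path end?

Barrier comes up for answer straight away. Unless something else is named, an energy here is an electronic energy at ωB97M-V/def2-TZVP on geometries from B3LYP-D3(BJ)/def2-SVP in the gas phase and a barrier is counted from the complex of the two partners. The 4-bromophenyl member has a barrier of 26.4 kcal/mol in electronic energy above the complex of the two partners at ωB97M-V/def2-TZVP//B3LYP-D3(BJ)/def2-SVP in the gas phase for the 4-bromophenyl member. The pentafluorophenyl member has a barrier of 25.4 kcal/mol in electronic energy above the complex of the two partners at ωB97M-V/def2-TZVP//B3LYP-D3(BJ)/def2-SVP in the gas phase for the pentafluorophenyl member. Set against each other, the barrier in electronic energy above the complex of the two partners at ωB97M-V/def2-TZVP//B3LYP-D3(BJ)/def2-SVP in the gas phase of the 4-bromophenyl member lies 1.1 kcal/mol above that of the pentafluorophenyl member.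

Now the transition states, where the reacting atoms form a ring of five atoms. The bond to ask about is N8-C6, at the carbon that holds the changed group. In the calculation, at the transition state of the 4-bromophenyl member, N8-C6 and N5-C7 are about equally far along. For the other member, at the transition state of the pentafluorophenyl member, N5-C7 and N8-C6 are about equally far along. Across the pair, the two members are about the same in the mean share of their change in bond order that the two forming bonds have made, the share of its change in bond order that N5-C7 has made and the share of its change in bond order that N8-C6 has made, all at the transition state. Place on the path: the transition state is early in both members.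

How evenly do the two new bonds change? The synchronicity at the transition state of the 4-bromophenyl member, 0.99, is larger than that at the transition state of the pentafluorophenyl member, 0.93.

Where does each path end? The reaction energy in electronic energy between the minima at the two ends of the path at ωB97M-V/def2-TZVP//B3LYP-D3(BJ)/def2-SVP in the gas phase for the pentafluorophenyl member, -69.6 kcal/mol, and that for the 4-bromophenyl member, -69.6 kcal/mol, are about the same.

One check for later, on the geometries' own functional. The 4-bromophenyl member has a barrier of 22.8 kcal/mol in electronic energy above the complex of the two partners at B3LYP-D3(BJ)/def2-SVP in the gas phase for the 4-bromophenyl member. The pentafluorophenyl member has a barrier of 22.5 kcal/mol in electronic energy above the complex of the two partners at B3LYP-D3(BJ)/def2-SVP in the gas phase for the pentafluorophenyl member.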